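`C[B:6](C)[O:1][C:2](C#N)=[CH2:8].[CH2:4]=[O:5]`

C8-C4 and B6-O5 have to be made and O1-B6 has to be broken in `C[B:6](C)[O:1][C:2](C#N)=[CH2:8].[CH2:4]=[O:5]>>C[B:6](C)[O:5][CH2:4][CH2:8][C:2](C#N)=[O:1]`. As drawn, from left to right, this step is an aldol addition of a boron enolate to an aldehyde over a ring of six in which boron passes from the enolate's oxygen to the aldehyde's.

What are the two molecules on the left? In the enolate, B6 stands on O1 and bears two methyl groups. O1 stands on C2, which also bears a cyano group and is doubly bonded to the methylene end C8. The partner is formaldehyde, in which C4 carries two hydrogens and is doubly bonded to O5.

What stands on the right? One open-chain molecule. From B6, which bears the two methyl groups, the chain runs through O5, C4 and C8 to C2. C2 closes the chain as a carbonyl carbon that bears O1 and the cyano group.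

What becomes of the double bonds? C2-O1 rises to a double bond. C8-C2 drops to a single bond, and O5-C4 drops to a single bond.

What sits on the two carbons that join? C4 and C8 each carry two hydrogens, and neither bears any other group.

Electronic energies in the gas phase are used throughout; one set of geometries, optimised at B3LYP-D3(BJ)/def2-SVP, serves both levels; by reaction energy is meant the difference between the separate, relaxed molecules of the two sides. From M06-2X/def2-TZVP to ωB97M-V/def2-TZVP this step's reaction energy goes from -29.5 kcal/mol to -30.1 kcal/mol: a shift of -0.6 kcal/mol. Within the class, over 54 counted steps, the shift has a median of -0.7 kcal/mol, eight of ten from -1.0 kcal/mol to -0.2 kcal/mol; among those counted, this step lies inside that span. With a further step of this class in hand, the estimate of the reaction energy at ωB97M-V/def2-TZVP is the value at M06-2X/def2-TZVP less 0.7 kcal/mol; the margin is 0.5 kcal/mol, that span's farthest reach from its median; such a margin covers the move from one level to the other and says nothing of the error left at the second. On this step: -29.5 kcal/mol less 0.7 kcal/mol gives -30.2 kcal/mol, where ωB97M-V/def2-TZVP gives -30.1 kcal/mol, 0.1 kcal/mol away, inside the margin.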